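The methyl member: `C[N:4]=[N+:1]=[N-:2].C[C:6]([N+](=O)[O-])=[CH2:3]>>C[N:4]1[N:1]=[N:2][CH2:3][C@:6]1(C)[N+](=O)[O-]`

The 4-cyanophenyl member: `N#Cc1ccc([N:4]=[N+:1]=[N-:2])cc1.C[C:6]([N+](=O)[O-])=[CH2:3]>>C[C@:6]1([N+](=O)[O-])[N:4](c2ccc(C#N)cc2)[N:1]=[N:2][CH2:3]1`

Taken from left to right as drawn, the one reaction is a 1,3-dipolar cycloaddition of an azide to an alkene and so is the other.

Both reactions use the same alkene, `[CH2:3]=[C:6](C)[N+](=O)[O-]`, with a methyl group and a nitro group on C6 and a methylene end at C3. Each left-hand side is that alkene plus one azide, two separate molecules. In the azide, N4 carries the substituent, N1 in the middle carries a formal plus charge, and N2 at the end carries a formal minus charge. Each right-hand side is a single molecule built around a five-membered ring.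

The bonds that change are the same in both reactions. N4-C6 and N2-C3 are new bonds that the left-hand side lacks. N4-N1 drops to a single bond, and C6-C3 drops to a single bond. The formal charges on N1 and N2 are gone, and the ring has its one double bond between those two atoms.

The changed group is the one on N4: a methyl group in the methyl member, a 4-cyanophenyl group in the 4-cyanophenyl member. It sits directly on an atom whose bonds change, on both sides of each reaction: on the azide end at left, and on the ring nitrogen at right, where N4 is bonded to N1 and C6. In the 4-cyanophenyl member, a carbon of the benzene ring is attached to N4, and the cyano group stands on the ring carbon opposite, away from the atoms whose bonds change.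

Lower means further towards the negative; at 1.0 kcal/mol or less apart, two reaction energies are too close to call; for both members the reaction energy is taken between the separate, relaxed molecules of the two sides, right-hand side less left-hand side; reactants and products keep the structures optimised at B3LYP-D3(BJ)/def2-SVP, where their harmonic frequencies are computed as well; the four reaction energies are computed at B3LYP-D3(BJ)/def2-SVP for the gas phase; the conditions behind a free energy are an ideal gas at 1 atm for each molecule, and 298.15 K; where two molecules become one, the free motion of two is traded for vibration in one, and the entropy so lost puts the reaction energy in free energy above the electronic one.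

In electronic energy the methyl member shows a reaction energy of -29.8 kcal/mol, the 4-cyanophenyl member one of -26.8 kcal/mol; the two differ by 3.0 kcal/mol, with the methyl member the lower.

In free energy, -12.8 kcal/mol is computed as the reaction energy of the methyl member, -9.2 kcal/mol as that of the 4-cyanophenyl member; the two differ by 3.6 kcal/mol, with the methyl member the lower.

On paper, the 4-cyanophenyl member's reaction forwards and the methyl member's backwards add up to an exchange, whose energy is the 4-cyanophenyl member's reaction energy less the methyl member's.

The shifts from electronic energy to free energy are +17.0 kcal/mol (the methyl member) and +17.6 kcal/mol (the 4-cyanophenyl member): the difference goes from +3.0 kcal/mol to +3.6 kcal/mol, a change of 0.6 kcal/mol.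

For 490 pairs from 505 reactions of the class, by size, reaction energies shift by 17.6 kcal/mol in the median and differences change by 0.4 kcal/mol; eight in ten differences change by no more than 0.7 kcal/mol; of 350 pairs with a lower member in electronic energy, that member is still the lower in free energy in 320, the other one in 1, and the call is too close in 29; this pair was itself counted.

Looking ahead to the next pair of this class, take the difference in free energy to be its value in electronic energy: within 0.7 kcal/mol of that value eight times out of ten; in 320 of the 350 ranked pairs the lower member stays the same; the 0.4 kcal/mol of a difference compares with 17.6 kcal/mol for a reaction energy on its own: at least double; the accuracy of the harmonic treatment is not what these counts test.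

This pair's own difference changes by 0.6 kcal/mol between the two settings, within the rule's 0.7 kcal/mol; the ranking is the same both times: the methyl member lies lower in electronic energy and in free energy.

How often such an estimate holds was counted on some computed cases of the class; for further cases it may hold less often.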